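In `CC(C)(C)O/[CH:5]=[CH:1]/[CH2:8][N:7]=[N+:2]=[N-:3]>>CC(C)(C)O[C@H:5]([CH:1]=[CH2:8])[N:3]=[N+:2]=[N-:7]`, what is the state of the two carbon-nitrogen bonds at the transition state, and how high does that point lie? The step drawn here, read from left to right, is a [3,3]-sigmatropic shift of an allylic azide (Winstein rearrangement). In the reactant, C5 bears the tert-butoxy group and is doubly bonded to C1, C1 is joined to the methylene carbon C8, and C8 carries the azide group through N7. In the product, the terminal nitrogen N3 sits on C5, which keeps its tert-butoxy group. N3-C5 forms and N7-C8 breaks. C8-C1 rises to a double bond and C1-C5 drops to a single bond.

How long are the two carbon-nitrogen bonds at the transition state? N7-C8 at the transition state, 2.29 Å, is longer than N3-C5, 2.25 Å. For scale, the calculation has an N7-C8 distance of 1.49 Å at the reactant end of the path and an N3-C5 distance of 1.50 Å at the product end of the path. The bond orders are of Wiberg's kind, in the IAO basis and the charges are IAO charges, at B3LYP-D3(BJ)/def2-SVP. In terms of bonding, the optimised structure has N3-C5 with a bond order of 0.26 at the transition state and N7-C8 with a bond order of 0.25. N3-C5 has covered 29% of the way to its product bond order, while N7-C8 has covered 73% of the way to its product bond order. Which of the two bonds sets the pace along the whole path? Along the path N3-C5 lags behind N7-C8, with a synchronicity of 0.57 at the transition state. What of the bonds between these two ends? The carbon chain has C8-C1 with a bond order of 1.59 at the transition state and C1-C5 with a bond order of 1.32, and the azide chain has N2-N3 with a bond order of 1.89 and N7-N2 with a bond order of 1.94. Where does this structure lie between reactant and product? The two forming and breaking bonds have made 51% of their change in bond order on average, and this is a central transition state. Along the path the bonds change in one stage.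

Which azide end collects electrons on the way to the transition state? The two termini start with -0.21 e on N3 at the reactant end of the path and -0.30 e on N7. Next come -0.39 e on N3 at the transition state and -0.34 e on N7.

How high is the transition state? Unless something else is named, an energy here is an electronic energy at ωB97M-V/def2-TZVP on geometries from B3LYP-D3(BJ)/def2-SVP in the gas phase, and a barrier is counted from the minimum at the reactant end of the path. The calculation gives a 23.3 kcal/mol barrier in electronic energy above the minimum at the reactant end of the path at ωB97M-V/def2-TZVP//B3LYP-D3(BJ)/def2-SVP in the gas phase. Where does the step end? The step closes with a reaction energy of 1.7 kcal/mol in electronic energy between the minima at the two ends of the path at ωB97M-V/def2-TZVP//B3LYP-D3(BJ)/def2-SVP in the gas phase.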